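`O=[C:7]1[CH2:1][CH2:8][CH2:5]1`

Start with the ring of reacting atoms at the saddle point: four atoms, C7, C1, C8 and C5, in this reaction: `O=[C:7]1[CH2:1][CH2:8][CH2:5]1>>[CH2:5]=[CH2:8].O=[C:7]=[CH2:1]`. The steps classed with this one are steps that start from one molecule, taken from two public data sets and computed anew; they share one pattern of bonds with it: two carbon-carbon bonds break and two carbon-carbon single bonds become double bonds. In the steps of one class the same bonds change and the same ones share an atom; the members have at most 10 non-hydrogen atoms. The reactant is cyclobutanone, a single molecule with a four-membered carbocycle and one ketone group. In the drawing, C7 is the carbonyl carbon, joined to C1 and C5 in the ring and doubly bonded to the oxygen, the only heteroatom in the molecule. C1, C8 and C5 are methylene carbons, each carrying two hydrogens; C1 and C5 are the two neighbours of C7, and C8 is the carbon across the ring from it, bonded to both. The ring has four carbon-carbon single bonds, and all four take part in the step. Two opposite ring bonds are lost: C7-C5 breaks, and C1-C8 breaks. Of the other two, C7-C1 rises to a double bond, and C8-C5 rises to a double bond. The ring is gone and two molecules leave: ethene, `[CH2:5]=[CH2:8]`, with C5 and C8 as its two methylene ends, and ketene, `[CH2:1]=[C:7]=O`, in which C7 now bears two double bonds, one to the oxygen and one to C1, the methylene end. In this class one molecule passes through the saddle point; level, geometries and harmonic frequencies: B3LYP-D3(BJ)/def2-SVP; an ideal gas, 298.15 K, 1 atm; barriers count from the minimum at the reactant end of the path. From electronic to Gibbs free energy a barrier adds three changes: zero-point energy, thermal enthalpy, and entropy times minus the temperature. In free energy the barrier of this step reads 51.4 kcal/mol, in electronic energy 53.2 kcal/mol: they differ by the correction, -1.8 kcal/mol. Four in five of 63 counted steps of the class show a correction from -5.0 kcal/mol to -1.7 kcal/mol, median -3.3 kcal/mol; this step's correction lies inside that range. To estimate a further step of this class, take 3.3 kcal/mol off its electronic barrier and expect to be within 1.7 kcal/mol, as for at least four in five counted steps. For this step the median correction gives 49.9 kcal/mol, the computed barrier 51.4 kcal/mol: a gap of 1.5 kcal/mol, inside the margin.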